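`C[CH:1]=[N+:2]=[N-:9].C[C:6](C)=[CH:4]C1OCCO1`

Look at the ring of five atoms in which the bonds change: C1, N2, N9, C6 and C4. Here is the whole step as drawn: `C[CH:1]=[N+:2]=[N-:9].C[C:6](C)=[CH:4]C1OCCO1>>C[C@H:1]1[N:2]=[N:9][C:6](C)(C)[C@@H:4]1C1OCCO1`. The step drawn here, read from left to right, is a 1,3-dipolar cycloaddition of a diazo compound to an alkene.

Now read the partners one at a time. In the diazo compound `C[CH:1]=[N+:2]=[N-:9]`, C1 carries a methyl group and a hydrogen, and it is joined to N2, which is joined in turn to the terminal nitrogen N9. As drawn, N2 bears a formal plus charge and N9 a formal minus charge. In the alkene `C[C:6](C)=[CH:4]C1OCCO1`, C6 carries two methyl groups, while C4 carries one hydrogen and a separate ring with two oxygens in it. Neither oxygen is among the labelled atoms.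

Which bonds must change? Compare the two sides of the drawing and you can say it yourself. Two bonds form, C1-C4 and N9-C6, and they join the two ends of the diazo unit to the two carbons of the alkene, so a ring closes. C1-N2 drops to a single bond, and C4-C6 drops to a single bond as well. The product carries no formal charges. In it, C6 is bonded to two methyl groups, to C4 and to N9.

Two conventions come with the numbers. Unless something else is named, barriers are counted from the complex of the two partners and given in electronic energy, in the gas phase, at B3LYP-D3(BJ)/def2-SVP. Also, by bond order is meant the Wiberg bond order in the IAO basis.

Take the atom pairs that carry the new bonds, C1 with C4 and N9 with C6. 4% into the stretch of the path in which the bonds change, the electronic energy at B3LYP-D3(BJ)/def2-SVP in the gas phase stands at 9.0 kcal/mol above the complex of the two partners; C1-C4 is 2.64 Å long (bond order 0.06), N9-C6 is 2.62 Å long (0.06).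

Where does the transition state lie? The transition state comes at 36% of the stretch of the path in which the bonds change. Now measure C1-C4 and N9-C6 at that spot. 36% into the stretch of the path in which the bonds change, the electronic energy at B3LYP-D3(BJ)/def2-SVP in the gas phase stands at 16.0 kcal/mol above the complex of the two partners; C1-C4 is 2.27 Å long (bond order 0.31), N9-C6 is 2.31 Å long (0.27).

How high is the barrier? For this step the calculation gives a 16.0 kcal/mol barrier at B3LYP-D3(BJ)/def2-SVP in the gas phase, in electronic energy, above the complex of the two partners. Right beside it stands a 17.7 kcal/mol barrier at ωB97M-V/def2-TZVP//B3LYP-D3(BJ)/def2-SVP in the gas phase, in electronic energy, above the complex of the two partners.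

How far have the two forming bonds come at the transition state? Early or late is judged here by the bond orders: on average the two forming bonds have come 30% of their way at the transition state (early under 40%, late over 60%), which makes it early; the place on the way, in per cent of the stretch, is a second measure. As for the profile as a whole, the path has a single stage.

The point at 36% of the stretch of the path in which the bonds change is not the path's end: its energy stands 48.4 kcal/mol above the minimum at the product end of the path. The step as a whole has a reaction energy of -32.4 kcal/mol at B3LYP-D3(BJ)/def2-SVP in the gas phase, in electronic energy, between the minima at the two ends of the path. B3LYP-D3(BJ)/def2-SVP puts this step's reaction energy too high: on the same geometries ωB97M-V/def2-TZVP gives -40.7 kcal/mol.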